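Let us put the step on the board and read it slowly: `c1(C[N:2](CCC[CH2:7][Br:4])C/C=C\Cn2c([nH]c(c(C)c2)=O)=O)ccccc1>>c1c(C)c(=O)[nH]c(n1C/C=C\C[N+:2]1(Cc2ccccc2)[CH2:7]CCC1)=O.[Br-:4]`. The forecaster thought of charge above anything else. The change drawn is a ring closure in which an amine drives out bromide from its own chain. On the left we have a neutral molecule; on the right stand a cation with a five-membered ring and a bromide anion. N2 carries a benzyl group, a butenyl chain and the bromobutyl chain that holds C7. Two bonds change: N2-C7 forms and C7-Br4 breaks.

The forecaster reasoned that nothing outside the molecule would stabilize the growing separation of charge. It expected this to be the main source of the barrier, even with a good leaving group. The forecaster judged that the tether should make the closure geometrically easy. It expected a small cost from an attack bent off the straight line by the chain. The forecaster argued that a tertiary amine should be a better nucleophile than a small amine, and that the groups on nitrogen would help to carry the positive charge. The forecaster assumed that contact between the departing bromide and hydrogens of the molecule would give only partial relief. From these arguments the forecaster arrived at a figure for the barrier.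

The forecaster then pictured the geometry. It reasoned that the bromide must be pulled well away before the ion pair could be stabilized. It reasoned too that the new bond should be substantially formed to compensate. The forecaster expected a stretched C7-Br4 and a fairly short N2-C7 at the saddle.

Now we turn to the calculation. OrbMol v2 (a neural network potential) yielded energies and structures. For all that comes next, barriers count from the minimum on the reactant side, in gas-phase electronic energy, save where noted.

How high is the step? The saddle point gives a barrier of 21.8 kcal/mol. The blind forecast of 22.0 kcal/mol for the barrier was 0.2 kcal/mol too high. Overall this step carries a -6.9 kcal/mol reaction energy, from the first minimum to the last, where the products remain together as an ion pair. The path was traced from a single starting conformer.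

Let us take the bond that breaks. The reactant has a C7-Br4 separation of 1.95 Å at the path's reactant end. The optimised saddle point shows a C7-Br4 distance of 2.46 Å in the transition state. The guess of 2.50 Å for C7-Br4 lay 0.04 Å too long.

We need one definition for the next numbers: GFN2-xTB supplied the Wiberg bond orders. The transition state carries C7-Br4 with a bond order of 0.58 at the saddle point, and N2-C7 with a bond order of 0.29.

Turning to the new bond, the product has N2-C7 measuring 1.53 Å at the product end. The saddle point has N2-C7 measuring 2.09 Å at the saddle. The forecast of 2.05 Å for N2-C7 lay 0.04 Å too short. The potential was fitted to ωB97M-V/def2-TZVPD.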